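A student asks: when diazomethane adds to this alkene, which end of it goes to which alkene carbon, and how high is the barrier each way?

Start with the structures as drawn. The alkene is `COC(=O)[C:9](SC)=[CH2:5]`. Its carbon C9 carries two groups, an ester group and a methylthio group, while its other carbon, C5, is a bare methylene end. Diazomethane is `[CH2:4]=[N+:8]=[N-:6]`, with a methylene end at C4, a central nitrogen N8 and a terminal nitrogen N6.

Two orientations are open, and each makes a different pair of bonds. In the substituted carbon at carbon path, C4-C9 and N6-C5 form, and the product is `COC(=O)[C:9]1(SC)[CH2:4][N:8]=[N:6][CH2:5]1`. In the substituted carbon at nitrogen path, C4-C5 and N6-C9 form, and the product is `COC(=O)[C@@:9]1(SC)[CH2:5][CH2:4][N:8]=[N:6]1`. Either way a five-membered ring closes, and C4-N8 and C9-C5 each drop to a single bond.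

What would one expect from these structures alone? The forecaster reasoned that the ester group would outweigh the push from the sulfur lone pair. It reasoned that the alkene would then be the electron-poor partner and that diazomethane would donate into it from C4. The forecaster expected that C4 would seek C5, the carbon beta to the ester group. The sulfur on C9 was thought to reinforce this polarisation (mistakenly, as its lone pair opposes it by pushing electron density towards C5) and to leave C9 for N6. The forecaster argued that a new bond from N6 to C9 would place developing negative charge next to the ester group. It also thought that pairing C4 with C9 would force the ester group out of conjugation. The forecaster expected that the substituted carbon at nitrogen path would have the lower barrier. It also guessed a definite size for the gap between the two barriers.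

Unless something else is named, an energy here is an electronic energy at ωB97M-V/def2-TZVP on geometries from B3LYP-D3(BJ)/def2-SVP in the gas phase, and a barrier is counted from the separated molecules. On the order of the two paths, the blind forecast that the substituted carbon at nitrogen path would have the lower barrier holds: the barrier in electronic energy above the separated molecules at ωB97M-V/def2-TZVP//B3LYP-D3(BJ)/def2-SVP in the gas phase on the substituted carbon at nitrogen path, 8.3 kcal/mol, is lower than that on the substituted carbon at carbon path, 12.0 kcal/mol. As for the size of the separation, the blind forecast of 3.0 kcal/mol for the gap by which the substituted carbon at nitrogen path would lie below the other, both barriers taken in electronic energy above the separated molecules at ωB97M-V/def2-TZVP//B3LYP-D3(BJ)/def2-SVP in the gas phase, came out 0.7 kcal/mol too small, which counts as a hit.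

The substituted carbon at nitrogen path is favoured over the substituted carbon at carbon path, of the paths computed, and the barrier in electronic energy above the separated molecules at ωB97M-V/def2-TZVP//B3LYP-D3(BJ)/def2-SVP in the gas phase of the substituted carbon at carbon path lies 3.7 kcal/mol above that of the substituted carbon at nitrogen path.

What do the two transition states look like? For that question, charges are IAO charges and bond orders are Wiberg bond orders in the IAO basis, at B3LYP-D3(BJ)/def2-SVP. The transition state is early in both paths.

Take the substituted carbon at carbon path, where the new bonds are C4-C9 and N6-C5. C4-C9 has covered 33% of the way to its product bond order at the transition state of the substituted carbon at carbon path, and N6-C5 has covered 39% of the way to its product bond order.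

Now take the substituted carbon at nitrogen path, with C4-C5 and N6-C9 as its new bonds. C4-C5 has covered 41% of the way to its product bond order at the transition state of the substituted carbon at nitrogen path, and N6-C9 has covered 19% of the way to its product bond order. At the transition state of the substituted carbon at nitrogen path, N6-C9 is less advanced than C4-C5.

How is the charge spread at these two points? The two paths are about the same in the charge on C4 and the charge on N6, all at the transition state. The alkene carbons are the atoms to compare next. On them the calculation has -0.18 e on C9 at the transition state of the substituted carbon at carbon path and -0.27 e on C5. Beside these stand -0.22 e on C9 at the transition state of the substituted carbon at nitrogen path and -0.25 e on C5.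

What about the products? The reaction energy in electronic energy between the separate, relaxed molecules of the two sides at ωB97M-V/def2-TZVP//B3LYP-D3(BJ)/def2-SVP in the gas phase on the substituted carbon at nitrogen path, -37.8 kcal/mol, and that on the substituted carbon at carbon path, -37.6 kcal/mol, are about the same.

Finally, the barrier in electronic energy above the separated molecules at B3LYP-D3(BJ)/def2-SVP in the gas phase on the substituted carbon at carbon path, 9.2 kcal/mol, is higher than that on the substituted carbon at nitrogen path, 4.4 kcal/mol.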